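`C[Si](C)(C)O/[CH:4]=[CH:9]\[O:6][CH2:1][C:2]#[CH:7]`

A trimethylsilyloxy group sits on C4, and C4 is doubly bonded to C9. C9 carries O6, an ether oxygen that links it to the methylene carbon C1. Next to C1 stands C2, which with the terminal carbon C7 makes up a triple bond. The step as drawn is `C[Si](C)(C)O/[CH:4]=[CH:9]\[O:6][CH2:1][C:2]#[CH:7]>>C[Si](C)(C)O[C@H:4]([CH:7]=[C:2]=[CH2:1])[CH:9]=[O:6]`.

As drawn, from left to right, this step is a propargyl Claisen-type [3,3]-sigmatropic rearrangement to an allene.

As drawn, C4-C7 forms and O6-C1 breaks. C9-O6 rises to a double bond and C4-C9 drops to a single bond. C4 keeps its silyloxy group and takes on C7; C9 and O6 end as an aldehyde, and C7, C2 and C1 as an allene.

From the structures one would expect a single stage, with one cyclic transition state and no intermediate. The forecaster assumed that the silyloxy group on C4 should do little to change that character. The forecaster argued that the barrier should lie somewhat over that of the allyl analogue, because generating an allene should be less favourable. The forecaster expected O6-C1 to go ahead of C4-C7 because the oxygen lone pairs and the incipient carbonyl should support the dissociating fragment. The forecaster thought that the new bond to C7 should still be long at that stage. The forecaster judged that the transition state should be central, roughly midway between the two ends.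

Now the path itself. What follows is electronic energy at B3LYP-D3(BJ)/def2-SVP in the gas phase wherever nothing else is named, with each barrier counted from the minimum at the reactant end of the path. Charges are IAO charges and bond orders are Wiberg bond orders in the IAO basis.

The two bonds to watch are C4-C7 and O6-C1. 1% into the stretch of the path in which the bonds change, the electronic energy at B3LYP-D3(BJ)/def2-SVP in the gas phase stands at 13.2 kcal/mol above the minimum at the reactant end of the path; C4-C7 is 2.74 Å long (bond order 0.03), O6-C1 is 1.49 Å long (0.87).

Do C4-C7 and O6-C1 change together or one after the other? The blind forecast that O6-C1 would change before C4-C7 along the path holds: along the path O6-C1 changes before C4-C7. O6-C1 reaches half of its change at 33% of the stretch of the path in which the bonds change, and C4-C7 reaches half of its change at 61% of that stretch.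

How many stages does the path have? The blind forecast that the path would run in one stage holds: the path has a single stage.

How high is the barrier? The calculation gives a barrier of 32.1 kcal/mol in electronic energy above the minimum at the reactant end of the path at ωB97M-V/def2-TZVP//B3LYP-D3(BJ)/def2-SVP in the gas phase. Beside it stands a barrier of 25.5 kcal/mol in electronic energy above the minimum at the reactant end of the path at B3LYP-D3(BJ)/def2-SVP in the gas phase. The blind forecast of 31.0 kcal/mol for the barrier in electronic energy above the minimum at the reactant end of the path at B3LYP-D3(BJ)/def2-SVP in the gas phase lies 5.5 kcal/mol over the calculated value.

Where does the transition state lie? The transition state comes at 36% of the stretch of the path in which the bonds change. The blind forecast that the transition state would be central does not hold: the two forming and breaking bonds have made 39% of their change in bond order at the transition state, on average: by that measure (under 40% early, over 60% late) it is early; where it lies on the way, in per cent of the stretch, is another measure.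

The atoms to read at the saddle point are again C4, C7, O6 and C1. 36% into the stretch of the path in which the bonds change, the electronic energy at B3LYP-D3(BJ)/def2-SVP in the gas phase stands at 25.5 kcal/mol above the minimum at the reactant end of the path; C4-C7 is 2.44 Å long (bond order 0.22), O6-C1 is 1.95 Å long (0.42).

What remains? At 36% of that stretch the path is not yet at its end: the energy there lies 47.9 kcal/mol above the minimum at the product end of the path. The step carries a reaction energy of -22.4 kcal/mol in electronic energy between the minima at the two ends of the path at B3LYP-D3(BJ)/def2-SVP in the gas phase.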